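Take a look at the step on the board: `CCC[C:3]1=[CH:5][C@:4](C)([C:1](C)=O)[CH:2]=[CH:8]1>>CCC[C:3]1=[CH:8][CH:2]=[C:4](C)[C@H:5]1[C:1](C)=O`.

You begin where the forecaster began. The forecaster pictured the acetyl group sliding from one ring carbon to its neighbour, with C1 bridging C4 and C5 on the way. Now follow the atoms with your own finger. The molecule is built on a five-membered carbon ring. C4 carries a methyl group and the acetyl carbon C1, and it is flanked by C5 and C2. C3 bears the propyl group. C1-C4 breaks and C1-C5 forms, so C5 takes over the acetyl group and C4 keeps its methyl. C4-C2 and C3-C8 rise to double bonds, while C5-C3 and C8-C2 drop to single bonds. The step drawn here, read from left to right, is a [1,5]-sigmatropic shift of an acyl group around a cyclopentadiene ring.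

How high should the climb be? The forecaster reasoned that the acetyl group should migrate readily. It expected the carbonyl pi system to interact with the ring during the bridging, and it expected that help to bring the barrier below that of a simple alkyl shift. And what of the shape of the saddle point? The forecaster judged that the step should be close to thermoneutral and mildly downhill. Neither side would then be strongly favoured, so the transition state should be central. The forecaster expected C1 to stand roughly equidistant from C4 and C5. It expected the breaking bond to be marginally longer than the forming one.

Now you can turn to the calculation. The path has a single stage. Take the bond that breaks. The optimised structures have C1-C4 at 1.55 Å at the reactant end of the path and C1-C4 at 1.94 Å at the transition state. The forecast of 2.10 Å for C1-C4 was 0.16 Å too long. Next comes the bond that forms. Here you can read C1-C5 at 1.54 Å at the product end of the path and C1-C5 at 1.93 Å at the transition state. The forecast of 2.05 Å for C1-C5 was 0.12 Å too long, which counts as a hit.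

How far has each bond come? The bond orders are of Wiberg's kind, in the IAO basis and the charges are IAO charges, at B3LYP-D3(BJ)/def2-SVP. The saddle point shows C1-C5 with a bond order of 0.42 at the transition state and C1-C4 with a bond order of 0.41. Around the ring you find C4-C2 with a bond order of 1.31 and C3-C8 with a bond order of 1.39. The ring also has C5-C3 with a bond order of 1.33 and C8-C2 with a bond order of 1.45. C1-C5 has covered 43% of the way to its product bond order, and C1-C4 has covered 56% of the way to its product bond order. The two forming and breaking bonds have made 49% of their change in bond order on average. The blind forecast that the transition state would be central holds: the transition state is central. Side by side, C1-C5 at the transition state, 1.93 Å, and C1-C4, 1.94 Å, are about the same.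

And the motion at the saddle point? The structure carries a single imaginary frequency of 548i cm-1. Of the stretching of the two forming and breaking bonds in the imaginary mode, C1-C5 makes up 51%.

What do the three carbons involved carry? For the migrating carbon you read 0.39 e on C1 at the reactant end of the path and 0.39 e on C1 at the transition state. For its old ring partner you read -0.02 e on C4 at the reactant end of the path and -0.01 e on C4 at the transition state. For its new ring partner you read -0.18 e on C5 at the reactant end of the path and -0.18 e on C5 at the transition state.

So how high is the climb? What follows is electronic energy at PBE0-D3(BJ)/def2-TZVP on geometries from B3LYP-D3(BJ)/def2-SVP in the gas phase, with each barrier counted from the minimum at the reactant end of the path, wherever nothing else is named. The step as a whole comes with a -4.2 kcal/mol reaction energy between the minima at the two ends of the path, in electronic energy at PBE0-D3(BJ)/def2-TZVP//B3LYP-D3(BJ)/def2-SVP in the gas phase. And the medium? The barrier, counted from the reactant at its lowest located minimum, moves by 0.9 kcal/mol on the way from the gas phase into the SMD (solvation model based on density) continuum model of acetonitrile, at B3LYP-D3(BJ)/def2-SVP, in electronic energy: the two values count as about the same. Now the barrier itself, level by level. On the geometries optimised at B3LYP-D3(BJ)/def2-SVP, the saddle point's and those of the minima on both sides, the barrier in electronic energy above the minimum at the reactant end of the path in the gas phase comes to 21.3 kcal/mol at B3LYP-D3(BJ)/def2-SVP, 22.8 kcal/mol at B3LYP-D3(BJ)/def2-TZVP, 23.9 kcal/mol at M06-2X/6-311+G(d,p), 23.9 kcal/mol at M06-2X/def2-TZVP and 21.4 kcal/mol at PBE0-D3(BJ)/def2-TZVP. The blind forecast of 22.0 kcal/mol for the barrier in electronic energy above the minimum at the reactant end of the path at PBE0-D3(BJ)/def2-TZVP//B3LYP-D3(BJ)/def2-SVP in the gas phase was 0.6 kcal/mol too high, which counts as a hit.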